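`O=[N:7][CH2:2][CH2:6][CH3:3]`

Question: what does an amino group on C2, in place of a hydrogen, do to the barrier of the four-centre fragmentation of a nitrosoalkane, and what differs at the transition state?

Read the structures as drawn. In the hydrogen member, `O=[N:7][CH2:2][CH2:6][CH3:3]`, the nitroso nitrogen N7 is bonded to the methylene carbon C2, C2 to the methylene carbon C6, and C6 to the methyl carbon C3. The products are `[CH2:2]=[CH2:6]` and `[CH3:3][N:7]=O`. Between the two sides C2-N7 breaks, C6-C3 breaks, and C3-N7 forms. C2-C6 rises to a double bond. The four reacting atoms N7, C2, C6 and C3 make up a ring of four atoms at the saddle point. In the amino member, `N[CH:2]([N:7]=O)[CH2:6][CH3:3]`, one hydrogen on C2 is replaced by an amino group, and the alkene product is `C=CN`. The varied group sits directly on a reacting atom: on the carbon whose bond to N7 is lost and which becomes one end of the double bond.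

From the structures alone, the forecaster reasoned that C2 would become short of electrons as its bond to the nitroso nitrogen stretches. The forecaster argued that the lone pair of the amino nitrogen could donate toward this carbon. It reasoned that the same donation would begin to build the conjugation of the enamine product, so the group should stabilise the transition state beyond what it does for the saturated reactant. The amino member was therefore expected to react with the lower barrier, by a clear margin.

Now the energies: what follows is electronic energy at B3LYP-D3/TZVP in the gas phase wherever nothing else is named, with each barrier counted from the reactant as the data set optimised it on its own. The energies are the RGD1 data set's own, at B3LYP-D3/TZVP; the set assigned each saddle point to its reaction with a trained classifier and reports no path followed from any of them at a DFT level; bond orders and charges are ours, at B3LYP-D3(BJ)/def2-SVP on the data set's geometries. For the two barriers the calculation gives that the barrier in electronic energy at B3LYP-D3/TZVP in the gas phase (above the reactant as the data set optimised it on its own) of the amino member lies 1.6 kcal/mol above that of the hydrogen member. On which member has which barrier: the blind forecast that the amino member would have the lower barrier does not hold: the barrier in electronic energy at B3LYP-D3/TZVP in the gas phase (above the reactant as the data set optimised it on its own) for the amino member, 69.1 kcal/mol, is higher than that for the hydrogen member, 67.5 kcal/mol. On the size of the gap: the blind forecast of 5.0 kcal/mol for the gap by which the amino member would lie below the other, both barriers taken in electronic energy at B3LYP-D3/TZVP in the gas phase (above the reactant as the data set optimised it on its own), came out 6.6 kcal/mol too large.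

Next, the two transition states, bond by bond; the charges are IAO charges and the bond orders are of Wiberg's kind, in the IAO basis, at B3LYP-D3(BJ)/def2-SVP on the data set's geometries. The amino group stands on C2. The bond to ask about is C2-N7. The calculation finds that the share of its change in bond order that C2-N7 has made at the transition state of the hydrogen member, 32%, is smaller than that at the transition state of the amino member, 43%. Within the hydrogen member, at the transition state of the hydrogen member, C2-N7 is less advanced than C6-C3, and C3-N7 is further along than C2-N7 at the transition state of the hydrogen member. Within the amino member, at the transition state of the amino member, C6-C3 is further along than C2-N7. For the charge on the substituted carbon the calculation gives that the charge on C2 at the transition state of the amino member, 0.03 e, is more positive than that at the transition state of the hydrogen member, -0.22 e. On the nitroso nitrogen it gives a charge of 0.13 e on N7 at the transition state of the hydrogen member and a charge of 0.11 e on N7 at the transition state of the amino member. For the rest of the ring, the two members are about the same in the share of its change in bond order that C3-N7 has made, the share of its change in bond order that C6-C3 has made, the charge on C3 and the charge on C6, all at the transition state. On the position of the saddle point, the transition state is central in both members. For the energy between the two sides the calculation gives that the reaction energy in electronic energy at B3LYP-D3/TZVP in the gas phase (between the molecules of the two sides, each as the data set optimised it on its own) for the hydrogen member, 24.9 kcal/mol, is higher than that for the amino member, 22.9 kcal/mol.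

Which share of change at C2-N7 goes with the lower barrier in this pair?

In this pair the lower barrier in electronic energy at B3LYP-D3/TZVP in the gas phase goes with the smaller share of its change in bond order that C2-N7 has made at the transition state.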